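A forecaster who has only the structures can see the two molecules, the bonds that change, the level of theory, the medium and the question; it sees no energy, no length and no bond order from the calculation. The step as drawn is `C[Si](C)(C)O[C@@H:7]1[CH:5]=[CH:6][C:1]1=O>>C[Si](C)(C)O/[CH:7]=[CH:5]\[CH:6]=[C:1]=O`. The step drawn here, read from left to right, is an electrocyclic ring opening of a cyclobutenone to a vinylketene.

The reactant is a four-membered ring. Its ring atoms are C1, C6, C5 and C7. C1 carries the carbonyl oxygen, C5 and C6 share the ring double bond, and C7 is the saturated ring carbon, bearing one hydrogen and the trimethylsiloxy group. In the product the ring is gone, and an open chain runs from C7 through C5 and C6 to C1, with C1 and its oxygen closing the chain as a ketene. C1-C7 breaks. C5-C7 rises to a double bond, C6-C5 drops to a single bond, and C1-C6 rises to a double bond. In the product the siloxy group and C6 stand on the same side of the C5-C7 double bond.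

The forecaster reasoned that opening the four-membered ring should release much of the energy of the step. It reasoned as well that turning a ketone into a ketene should cost energy. From these two opposed terms it expected a step close to balance, with the transition state near the middle of the path. To the forecaster the substituent that mattered was the siloxy group on C7. The forecaster argued that a strong lone-pair donor on that carbon should prefer to swing outward as C7 turns. It inferred from the drawn product that the oxygen had swung inward toward the ketene. The forecaster expected that sense of rotation to push the lone pair into the region of the breaking bond at the transition state, and it reasoned that this should raise the barrier. The forecaster assumed that a donor turning inward would do little to the stretch of C1-C7 at the transition state.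

Three questions stand open: how high the climb is, how long C1-C7 is at the saddle point, and where along the path that point lies. In what follows, energies are given in electronic energy at ωB97M-V/def2-TZVP//B3LYP-D3(BJ)/def2-SVP in the gas phase, unless something else is named, and a barrier is counted from the minimum at the reactant end of the path. The barrier in electronic energy above the minimum at the reactant end of the path in the gas phase, always with the saddle point and the minima on both sides as optimised at B3LYP-D3(BJ)/def2-SVP, comes to 34.1 kcal/mol at B3LYP-D3(BJ)/def2-SVP, 35.2 kcal/mol at B3LYP/6-31G(d), 33.0 kcal/mol at B3LYP-D3(BJ)/def2-TZVP, 36.7 kcal/mol at PBE0-D3(BJ)/def2-SVP and 37.8 kcal/mol at ωB97M-V/def2-TZVP. The blind forecast of 33.0 kcal/mol for the barrier in electronic energy above the minimum at the reactant end of the path at ωB97M-V/def2-TZVP//B3LYP-D3(BJ)/def2-SVP in the gas phase lies 4.8 kcal/mol under the calculated value. Turning to a continuum medium, going from the gas phase to the SMD (solvation model based on density) continuum model of acetonitrile at B3LYP-D3(BJ)/def2-SVP, in electronic energy, raises the barrier, counted from the reactant at its lowest located minimum, by 1.2 kcal/mol. For the second medium, going from the gas phase to the SMD (solvation model based on density) continuum model of toluene at B3LYP-D3(BJ)/def2-SVP, in electronic energy, moves the barrier, counted from the reactant at its lowest located minimum, by 0.9 kcal/mol, which counts as about the same. The step as a whole comes with a reaction energy of -7.2 kcal/mol in electronic energy between the minima at the two ends of the path at ωB97M-V/def2-TZVP//B3LYP-D3(BJ)/def2-SVP in the gas phase. At this level, and between these minima, the step runs further downhill than the near balance that the forecaster expected.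

The breaking bond runs from C1-C7 measuring 1.57 Å at the reactant end of the path to C1-C7 measuring 2.10 Å at the transition state. The forecast of 2.15 Å for C1-C7 is 0.05 Å longer than the calculated value and counts as a hit.

For the bonds themselves, by bond order is meant the Wiberg bond order in the IAO basis, by charge the IAO charge, at B3LYP-D3(BJ)/def2-SVP. The saddle point carries a bond order of 0.42 for C1-C7 at the transition state and a bond order of 1.35 for C1-C6. Along the chain, the same structure has a bond order of 1.29 for C5-C7 and a bond order of 1.42 for C6-C5. The carbonyl carbon goes from a charge of 0.35 e on C1 at the reactant end of the path to a charge of 0.36 e on C1 at the transition state. The siloxy-bearing carbon goes from a charge of 0.05 e on C7 at the reactant end of the path to a charge of 0.00 e on C7 at the transition state. C1-C7 stands at 56% of its change in bond order. The blind forecast that the transition state would be central holds: the saddle point is central.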